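The bonds that have to be made and broken carry their atom labels in this reaction: `C[C:2](C)=[O+:8][O-:3].N#Cc1cccc(C[NH2:4])c1>>C[C:2](C)([O:8][OH:3])[NH:4]Cc1cccc(C#N)c1`. As drawn, from left to right, this step is an addition of an N-H bond across a carbonyl oxide. Two bonds are new on the product side, C2-N4 and O3-H4, and one is gone, N4-H4. C2-O8 drops to a single bond. The carbonyl oxide is a chain of three atoms, C2, O8 and O3, drawn with a double bond between C2 and O8, a positive formal charge on O8 and a negative formal charge on O3. Two methyl groups stand on C2, the carbon end of that chain. The other reactant is a benzylamine, a primary amine. Its nitrogen N4 carries H4, a second hydrogen and a methylene group; that methylene stands on a benzene ring, with a cyano group meta to it. N4 attaches to one end of the chain, at C2, and H4 to the other end, at O3. The product is a single neutral molecule, an amino hydroperoxide, and the formal charges of the carbonyl oxide are gone. In it C2 is a saturated carbon, singly bonded to both N4 and O8. O8 and O3 make up the hydroperoxide group, with H4 at its end. N4 is now the nitrogen of a secondary amine.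

In this class two molecules become one; both reaction energies are taken between the separate, relaxed molecules of the two sides, the reactant side's energy being taken off the product side's; geometries, harmonic frequencies and energies are all computed at B3LYP-D3(BJ)/def2-SVP in the gas phase; each species counts as an ideal gas at 1 atm, 298.15 K; what is called the entropy term is minus the temperature times the change of entropy: plus where entropy is lost, minus where it is gained. A correction of +16.0 kcal/mol leads from this step's reaction energy of -43.6 kcal/mol in electronic energy to -27.6 kcal/mol in free energy. Two molecules end as one, so free motion has turned into vibration: the entropy term alone comes to +13.2 kcal/mol; the remaining +2.8 kcal/mol of the correction comes from zero-point energy and thermal enthalpy. Over 30,148 computed steps of every class in which two molecules become one (up to 28 non-hydrogen atoms), +18.1 kcal/mol is the median correction, and from +16.0 kcal/mol to +19.8 kcal/mol lie four in five; a step of an unknown class can go by the rule by the count of molecules: add 18.1 kcal/mol to its electronic reaction energy, with a margin of 2.1 kcal/mol. The margin is too narrow for some kinds of joining, though, whose correction is only about 15 kcal/mol. Within the class, over 41 counted steps, the correction has its median at +15.8 kcal/mol; +13.9 kcal/mol to +17.2 kcal/mol holds four of five; this step's own correction lies inside that range. To estimate the reaction energy in free energy of a further step of this class, add 15.8 kcal/mol to its electronic reaction energy and allow a margin of 1.9 kcal/mol, that range's farthest reach from its median, which covers at least four in five of the counted steps; what the margin covers is the correction's spread, not the error of a reaction energy. Here the rule by the count of molecules yields -25.5 kcal/mol and the calculation -27.6 kcal/mol: a gap of 2.1 kcal/mol, inside that rule's margin of 2.1 kcal/mol. By the class's rule the estimate is -43.6 kcal/mol plus 15.8 kcal/mol, or -27.8 kcal/mol: a gap of 0.2 kcal/mol to the computed -27.6 kcal/mol, inside that rule's margin of 1.9 kcal/mol; of the two the class's rule lands nearer.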